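The bonds that have to be made or changed in `C[C:7](=[O:3])[N-:1][N+:8]#[C:9]c1ccoc1>>C[c:7]1[o:3][c:9](-c2ccoc2)[n:8][n:1]1` are C9-O3, N1-C7, C9-N8 and C7-O3. The step drawn here, read from left to right, is a ring closure of an N-acyl nitrile imine to a 1,3,4-oxadiazole.

The reactant is an open chain with a formal charge on each of two neighbouring nitrogens. At one end stands an acetyl group: C7 carries a methyl group, a double bond to O3 and a single bond to N1. N1 carries the negative charge and has two neighbours, C7 and N8. N8 carries the positive charge and is joined to N1 by a single bond and to C9 by a triple bond. C9 has one other neighbour, the beta carbon of a furan ring. The chain thus runs O3, C7, N1, N8, C9, and its two ends are O3 and C9. No hydrogen sits on any of these five atoms. The furan ring and the methyl group take no part in the bond changes as drawn.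

C9-O3 forms, and it is the one new bond in the drawing; no bond breaks outright. C7-O3 drops to a single bond, N1-C7 rises to a double bond, and C9-N8 drops to a double bond. The product is a neutral five-membered ring of O3, C7, N1, N8 and C9: C7 now bears the methyl group, C9 bears the furan ring, and both formal charges are gone.

On geometries from B3LYP-D3(BJ)/def2-SVP throughout: electronic energies in the gas phase, with barriers from the reactant at its lowest located minimum. Between B3LYP/def2-SVP and B3LYP-D3(BJ)/def2-SVP this step's barrier moves by -1.0 kcal/mol: from 7.3 kcal/mol to 6.3 kcal/mol. In its class, 97 steps computed alike, the same change comes to -1.1 kcal/mol in the median and to between -1.2 kcal/mol and -0.8 kcal/mol in eight of ten: this step lies inside that span. Add the class's median to a barrier at B3LYP/def2-SVP: in eight of ten or more of these steps the sum lay within 0.3 kcal/mol of the barrier at B3LYP-D3(BJ)/def2-SVP; on a next step of the class allow for as much. For this step too the sum came within the allowance: 6.2 kcal/mol, 0.1 kcal/mol from its barrier at B3LYP-D3(BJ)/def2-SVP; without the median added the miss is 1.0 kcal/mol; this step is one of the 97 steps counted.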